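What can be read off the drawing alone? In the reactant `CC(=O)/[C:7](C)=[C:3](/[NH2:2])[CH3:8]` the carbon C3 carries the amino nitrogen N2 and the methyl carbon C8, and it is doubly bonded to C7. C7 in turn holds a methyl group of its own and the acetyl group. In the product `CC(=O)[C:7](C)([C-:3]=[NH2+:2])[CH3:8]` the methyl carbon C8 sits on C7, which now has four single bonds to carbon. C3 is left with two neighbours, C7 and N2, and is drawn with a negative formal charge next to a positive one on N2. So C8-C7 forms and C8-C3 breaks. C7-C3 drops to a single bond, and C3-N2 rises to a double bond. The three atoms C8, C3 and C7 make up the ring of the transition state.

What would one expect without any number? The forecaster reasoned that the product should be much less stable than the conjugated reactant, so that the barrier would be governed by that cost. It reasoned that the reverse shift should need only a small climb, so the forward barrier was expected to lie just above the reaction energy. From the same argument the forecaster concluded that the transition state would be late. The forecaster pictured C8 as largely detached from C3 while its bond to C7 would still be forming, so the breaking was expected to run ahead. The forecaster thought that the migration would pass through one bridged transition state, and it reasoned that no intermediate would appear.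

Each of these claims needs a number, and the numbers need their conventions. On energies: unless something else is named, an energy here is an electronic energy at B3LYP-D3(BJ)/def2-SVP in the gas phase, and a barrier is counted from the minimum at the reactant end of the path. On bonding: bond orders are Wiberg bond orders in the IAO basis and charges are IAO charges.

Where does the methyl carbon stand near the start of the stretch, and what has the molecule paid there? The calculation gives the answer that at 5% of the stretch of the path in which the bonds change the electronic energy at B3LYP-D3(BJ)/def2-SVP in the gas phase is 54.4 kcal/mol above the minimum at the reactant end of the path, with C8-C7 at 2.23 Å (bond order 0.06), C8-C3 at 1.63 Å (0.95).

The next thing to look at is the top of the path, where C8 hangs between its two partners. There the calculation finds that at 47% of that stretch the energy is 78.1 kcal/mol, with C8-C7 at 1.99 Å (bond order 0.45), C8-C3 at 1.89 Å (0.51).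

How high is that summit as a barrier? The calculation gives a barrier of 78.1 kcal/mol in electronic energy above the minimum at the reactant end of the path at B3LYP-D3(BJ)/def2-SVP in the gas phase. A second functional on the same geometries gives a barrier of 74.9 kcal/mol in electronic energy above the minimum at the reactant end of the path at ωB97M-V/def2-TZVP//B3LYP-D3(BJ)/def2-SVP in the gas phase. Against the estimate, the blind forecast of 58.0 kcal/mol for the barrier in electronic energy above the minimum at the reactant end of the path at B3LYP-D3(BJ)/def2-SVP in the gas phase came out 20.1 kcal/mol too low.

Where on the path does this summit lie? On that question, the blind forecast that the transition state would be late does not hold: judged by how far the bond changes have come, the transition state is central.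

Does the path hold any resting place between its two ends? As to its shape, the forecast that the path would run in one stage holds: the path has a single stage.

That leaves the sequence of the two bonds to C8. For the two bonds at the summit, C8-C3 and C8-C7 are about equally far along at the transition state. On the sequence along the path, the blind forecast that C8-C3 would change before C8-C7 along the path stays open: the calculation does not settle it.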